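Groups on and next to the reacting atoms come straight off the drawing: `CC(=O)[N-:3][N+:4](C)=[CH2:2].CC(=O)O[CH:7]=[CH2:1]>>CC(=O)O[C@@H:7]1[CH2:2][N:4](C)[N:3](C(C)=O)[CH2:1]1`. The step drawn here, read from left to right, is a 1,3-dipolar cycloaddition of an azomethine imine to an alkene. The azomethine imine `[CH2:2]=[N+:4](C)[N-:3]C(C)=O` is a chain of three atoms, C2, N4 and N3. C2 is a methylene end, double-bonded to N4. N4 carries the formal positive charge and a methyl group. N3 carries the formal negative charge and an acetyl group. The alkene `[CH2:1]=[CH:7]OC(C)=O` is vinyl acetate: C1 is its methylene end, and C7 carries one hydrogen and the acetoxy group, joined through oxygen. Two bonds form: C2-C7 joins the methylene end of the dipole to the acetoxy-bearing carbon, and N3-C1 joins the acetylated nitrogen to the methylene end of the alkene. C2-N4 drops to a single bond, and C7-C1 drops to a single bond. In the product `CC(=O)O[C@@H:7]1[CH2:2][N:4](C)[N:3](C(C)=O)[CH2:1]1` the new ring has five members, with N3 and N4 adjacent in it, each now neutral with three single bonds, and C7 is a stereocentre bearing the acetoxy group. Counted from the separated molecules: electronic energies, gas phase, geometries from B3LYP-D3(BJ)/def2-SVP throughout. The transition state computed for this step is the exo one. 7.1 kcal/mol at B3LYP-D3(BJ)/def2-SVP, 11.2 kcal/mol at B3LYP-D3(BJ)/def2-TZVP: this step's barrier moves by +4.1 kcal/mol between the two. In its class, 97 steps computed alike, the same change comes to +4.2 kcal/mol in the median and to between +3.5 kcal/mol and +5.0 kcal/mol in eight of ten: this step lies inside that span. For a next step computed alike expect the barrier at B3LYP-D3(BJ)/def2-TZVP within 0.8 kcal/mol of its barrier at B3LYP-D3(BJ)/def2-SVP plus the class's median: in the class itself that held for eight of ten or more of the steps. With nothing added this step's barriers at B3LYP-D3(BJ)/def2-SVP and at B3LYP-D3(BJ)/def2-TZVP lie 4.1 kcal/mol apart; with the median added the sum reads 11.3 kcal/mol and misses by 0.1 kcal/mol: within the allowance. This step is one of the 97 steps counted.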